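`CC(C)O/[CH:4]=[CH:9]\[CH2:8][O:7][C:2]#[N:5]>>CC(C)O[C@@H:4]([CH:9]=[CH2:8])[N:5]=[C:2]=[O:7]`

`O=C/[CH:4]=[CH:9]\[CH2:8][O:7][C:2]#[N:5]>>O=C[C@H:4]([N:5]=[C:2]=[O:7])[CH:9]=[CH2:8]`

The two reactions shown share their class: either one, taken from left to right as drawn, is a [3,3]-sigmatropic rearrangement of an allylic cyanate or thiocyanate to an isocyanate or isothiocyanate.

Same in both members: the left-hand side is an open chain ending in a cyanate, with C2 triple-bonded to N5 and single-bonded to O7, O7 on the methylene carbon C8, C8 on C9, and C9 double-bonded to C4. The right-hand side of both is an isocyanate, with N5 between C4 and C2, C2 also bearing O7, and a terminal double bond between C9 and C8. N5-C4 forms: the right-hand side has this bond, the left-hand side lacks it. O7-C8 breaks, leaving O7 on C2 alone. Drawn bond orders change as well. C2-O7 rises to a double bond. N5-C2 drops from a triple to a double bond. C8-C9 rises to a double bond. C9-C4 drops to a single bond. The changed group is the one on C4, an atom whose bonds change. In the isopropoxy member it is an isopropoxy group, bonded to C4 through its oxygen; in the formyl member it is a formyl group, bonded to C4 through its carbon. On the left-hand side, the group sits on C4 at the end of the double bond to C9. On the right-hand side it is still on C4, which now also carries N5.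

The four numbers rest on the structures optimised at B3LYP-D3(BJ)/def2-SVP, on which the harmonic frequencies are computed at the same level; the reaction energies compared come from the single level B3LYP-D3(BJ)/def2-SVP, for the gas phase; lower means more negative or less positive, and a lower member is named only where the two differ by more than 1.0 kcal/mol; either member's reaction energy is a difference between the reactant and the product, each at its lowest located minimum: right-hand side less left-hand side; the conditions behind a free energy are an ideal gas at 1 atm for each molecule, and 298.15 K.

In electronic energy the reaction energy of the isopropoxy member is -25.0 kcal/mol and that of the formyl member -28.7 kcal/mol, so that the formyl member lies 3.7 kcal/mol lower.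

The isopropoxy member has a reaction energy of -25.6 kcal/mol in free energy, the formyl member one of -28.3 kcal/mol: the formyl member is lower in reaction energy by 2.7 kcal/mol.

Subtracting the isopropoxy member's reaction energy from the formyl member's gives the energy of a formal exchange: the formyl member's reaction forwards, the isopropoxy member's backwards.

The isopropoxy member's reaction energy shifts by -0.6 kcal/mol between electronic energy and free energy; the formyl member's shifts by +0.4 kcal/mol; the difference reads -3.7 kcal/mol in electronic energy and -2.7 kcal/mol in free energy and so changes by 1.0 kcal/mol.

Within the class (205 counted pairs from 147 reactions), the median sizes are 0.6 kcal/mol for the shift of a reaction energy and 0.7 kcal/mol for the change of a difference; in eight pairs out of ten the change stays at 1.3 kcal/mol or less; a lower member is named in electronic energy in 151 pairs; in free energy that member stays lower in 121, gives way in none, and the call is too close in 30; that count includes this pair.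

For a pair of the class that was not counted, no correction is applied: the difference in electronic energy is taken over in free energy, and eight times out of ten that misses by 1.3 kcal/mol or less; of the 151 ranked pairs the ranking survives in 121; here the difference is no steadier than a single reaction energy, whose median shift is 0.6 kcal/mol against 0.7 kcal/mol; the 1.3 kcal/mol reflects how the differences scatter, not how accurate the harmonic treatment is.

For this pair the rule is off by 1.0 kcal/mol, a miss within the 1.3 kcal/mol that covers eight pairs in ten; and the formyl member keeps the lower reaction energy from electronic energy to free energy.

How often such an estimate holds was counted on some computed cases of the class; for further cases it may hold less often.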